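Neighbours of the axis come first in these notes, and each drawing gets read from the ring junction outward. Here is `c1(SC(C)C)s[c:2]([c:5]([c:7]1C#N)-[c:3]1[c:4](O)ccc[cH:8]1)[C:6](OCC)=O`, compound P: a thiophene ring joined through C5-C3 to a phenol ring, with an ethyl ester, a cyano group and an isopropyl sulfide filling every other ring carbon. Next to the axis of compound P, C2 bears an acyl carbon, C7 bears a cyano group, C4 bears a hydroxy group and C8 bears a hydrogen. The origin of the energies and geometries is OrbMol v2 (a neural network potential).

Second up is `[c:14]1(Cl)c(Cl)cc[cH:15][c:16]1-[c:12]1[o:10]c2c(CN3CCCC3)c(ccc2c(=O)[c:13]1[OH:9])O`, compound Q: a chromenone core whose fused benzene ring carries a hydroxy group beside a pyrrolidine on a methylene arm. The pendant ring on C12-C16 is a dichlorophenyl. Around C12-C16 of compound Q, C14 bears a chlorine, C15 bears a hydrogen, C13 bears a hydroxy group and O10 is bare.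

Third is `[c:21]1(C(OCC)=[O:20])sc(-c2ccncc2)[n:22][c:17]1-[c:24]1[cH:18]ccc[c:23]1O`, compound R: a thiazole ring joined through C17-C24 to a phenol ring, with an ethyl ester on it and a pyridine ring bonded at the carbon between sulfur and N22. Next to the axis of compound R, C23 bears a hydroxy group, C18 bears a hydrogen, C21 bears an acyl carbon and N22 is bare.

The step, each time, is a turn around the bond between two aromatic rings, through the plane. Each molecule then gets the same reading: lay the rings in a shared plane and pair up the edges that meet. In the flat form of compound P C2 lines up with C8, and C7 with C4. Going through the plane brings C13 of compound Q past C15 and O10 past C14. In the flat form of compound R C21 lines up with C18, and N22 with C23.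

Now the angles along each path, with the atom pair to watch at the top. The angle between the two ring planes of compound P is about 60° in the first minimum, 2° at the transition state and about 65° in the second minimum. C6-C2 of compound P turns as well on the way. Where C2 of compound P passes C8, the nearest approach is C6···H8 at 2.14 Å. The twist of one ring against the other of compound Q moves from about 55° through 0° at the saddle to about 55°. On the edge where C13 of compound Q faces C15, the closest contact at the transition state is O9···H15 at 1.95 Å. The twist of one ring against the other of compound R moves from about 35° through 3° in the transition structure to about 35°. Where C21 of compound R passes C18, the nearest approach is O20···H18 at 1.97 Å. Each molecule has a single located saddle point here, and more may exist. A reminder of where these geometries get their footing. The potential imitates ωB97M-V in def2-TZVPD.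

With the shapes laid out, how do the barriers rank? The scale is gas-phase electronic energy, from the starting minimum. The first path climbs to a saddle point 18.6 kcal/mol above the start for compound P, and the next entry is an 8.0 kcal/mol barrier for compound Q. The last entry gives a saddle point 2.1 kcal/mol above the start for compound R. A single starting conformer stands behind each barrier. Start and end carry the same drawing in every case, and the next entries compare them. The end minus the start of compound P comes to 0.1 kcal/mol, and the two count as level. The end minus the start of compound Q comes to 0.6 kcal/mol, and the two count as level. End minus start of compound R is 0.0 kcal/mol, too little to call one the lower. Ranked by rising barrier: compound R, compound Q, compound P. A note to pin beside that order. These are different molecules, so a gap in barrier need not come from the axis alone.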